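I begin with what is drawn. In `c1ccc([C:4]#[N+:8][S-:3])cc1` a phenyl group sits on C4, N8 stands next to C4, and S3 is the end atom with the negative formal charge. In `c1ccc([C:1]#[CH:5])nc1` a pyridine ring sits on C1, joined through the ring carbon next to its nitrogen, and C5 carries one hydrogen. The whole step reads `c1ccc([C:4]#[N+:8][S-:3])cc1.c1ccc([C:1]#[CH:5])nc1>>c1ccc(-[c:4]2[n:8][s:3][cH:5][c:1]2-c2ccccn2)cc1`. Two bonds form: C4-C1 and S3-C5. The product carries a new five-membered ring with one nitrogen and one sulfur in it.

As drawn, from left to right, this step is a 1,3-dipolar cycloaddition of a nitrile sulfide to an alkyne.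

What would a forecaster make of these structures? The forecaster reasoned that the dipole was highly reactive, with a weak nitrogen-sulfur link and a soft sulfur end. It expected the pyridyl group to help by lowering the empty orbital of the alkyne. It concluded that the climb should be easy. The forecaster argued that two strong sigma bonds would replace two pi bonds. It expected a high-energy dipole to give way to a stabilised ring, and it judged the step to be steeply downhill.

Now I need numbers. Unless something else is named, barriers are counted from the separated molecules and given in electronic energy, in the gas phase, at ωB97M-V/def2-TZVP//B3LYP-D3(BJ)/def2-SVP.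

The calculation gives a barrier that comes to 7.9 kcal/mol in electronic energy above the separated molecules at ωB97M-V/def2-TZVP//B3LYP-D3(BJ)/def2-SVP in the gas phase. The blind forecast of 10.0 kcal/mol for the barrier in electronic energy above the separated molecules at ωB97M-V/def2-TZVP//B3LYP-D3(BJ)/def2-SVP in the gas phase proved 2.1 kcal/mol too high.

That is my baseline, and I change one thing at a time. I add zero-point energy and arrive at a barrier that comes to 8.3 kcal/mol in electronic energy with zero-point energy above the separated molecules at ωB97M-V/def2-TZVP//B3LYP-D3(BJ)/def2-SVP in the gas phase. The enthalpy of activation is the heat content of the saddle point minus the heat content of the separated molecules. For this quantity I note a barrier that comes to 8.1 kcal/mol in enthalpy above the separated molecules at ωB97M-V/def2-TZVP//B3LYP-D3(BJ)/def2-SVP in the gas phase. Free energy is the next kind, and I write down a barrier that comes to 20.9 kcal/mol in free energy (harmonic, 1 atm) above the separated molecules at ωB97M-V/def2-TZVP//B3LYP-D3(BJ)/def2-SVP in the gas phase. I turn to the treatment of the low modes and reach a barrier that comes to 22.0 kcal/mol in free energy (low modes after Grimme, 1 atm) above the separated molecules at ωB97M-V/def2-TZVP//B3LYP-D3(BJ)/def2-SVP in the gas phase. The standard state is the remaining choice. Its two values are a barrier that comes to 19.0 kcal/mol in free energy (harmonic, 1 M) above the separated molecules at ωB97M-V/def2-TZVP//B3LYP-D3(BJ)/def2-SVP in the gas phase and a barrier that comes to 20.1 kcal/mol in free energy (low modes after Grimme, 1 M) above the separated molecules at ωB97M-V/def2-TZVP//B3LYP-D3(BJ)/def2-SVP in the gas phase.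

Now I keep the structures and change the method. Keeping the structures of the saddle point and of the minima on both sides as B3LYP-D3(BJ)/def2-SVP gave them, the barrier in electronic energy above the separated molecules in the gas phase is 4.3 kcal/mol at B3LYP-D3(BJ)/def2-SVP, 17.6 kcal/mol at B3LYP/6-31G(d), 3.4 kcal/mol at PBE0-D3(BJ)/def2-SVP, 9.3 kcal/mol at ωB97X-D/6-311+G(d,p) and 7.9 kcal/mol at ωB97M-V/def2-TZVP. I set each method against the one that made the geometry. From B3LYP-D3(BJ)/def2-SVP to B3LYP/6-31G(d)//B3LYP-D3(BJ)/def2-SVP the barrier, counted from the separated molecules, rises by 13.3 kcal/mol; both barriers are in electronic energy in the gas phase. Next, from B3LYP-D3(BJ)/def2-SVP to PBE0-D3(BJ)/def2-SVP//B3LYP-D3(BJ)/def2-SVP the barrier, counted from the separated molecules, moves by 0.9 kcal/mol: the two values count as about the same; both barriers are in electronic energy in the gas phase. Then, from B3LYP-D3(BJ)/def2-SVP to ωB97X-D/6-311+G(d,p)//B3LYP-D3(BJ)/def2-SVP the barrier, counted from the separated molecules, rises by 5.0 kcal/mol; both barriers are in electronic energy in the gas phase.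

That settles the climb, and I move on to where the step leads. The path ends with a reaction energy of -78.0 kcal/mol in electronic energy between the minima at the two ends of the path at ωB97M-V/def2-TZVP//B3LYP-D3(BJ)/def2-SVP in the gas phase. I also note a reaction energy of -68.9 kcal/mol in electronic energy between the minima at the two ends of the path at B3LYP-D3(BJ)/def2-SVP in the gas phase. The free molecules have a reaction energy of -87.6 kcal/mol in electronic energy between the separate, relaxed molecules of the two sides at ωB97M-V/def2-TZVP//B3LYP-D3(BJ)/def2-SVP in the gas phase. The blind forecast of -60.0 kcal/mol for the reaction energy in electronic energy between the separate, relaxed molecules of the two sides at ωB97M-V/def2-TZVP//B3LYP-D3(BJ)/def2-SVP in the gas phase proved 27.6 kcal/mol too high.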